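Notes to self, structures before anything else. On the left sits `Cn1cc[n:4]c1`: N4 is the ring nitrogen with no group on it, and the methyl group stands on the other ring nitrogen. The ring has five atoms, and its two nitrogens are linked through a single carbon on one side. The partner is `COC(=O)[CH2:9][Cl:1]`: C9 is a methylene carbon that bears Cl1 and the carbonyl carbon of the methyl ester group. The whole step as drawn: `Cn1cc[n:4]c1.COC(=O)[CH2:9][Cl:1]>>COC(=O)[CH2:9][n+:4]1ccn(C)c1.[Cl-:1]`. The step drawn here, read from left to right, is a Menshutkin-type alkylation of an azine or azole at nitrogen by an alkyl halide. N4-C9 forms and C9-Cl1 breaks. Two neutral molecules go in; a ring cation with a formal plus charge on N4 and a chloride anion come out.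

What would one make of this from the drawing alone? The forecaster thought that N4 should be a reasonably strong nucleophile. It reasoned that the ester group should make C9 a good site for attack and should bring the barrier under that of a plain alkyl chloride. The forecaster argued that the polar medium should stabilise the transition state, so the barrier from the neutral complex should stay moderate. The forecaster expected a single stage with no intermediate, because both bond changes should belong to one transition state. The forecaster reasoned that the polar medium should help chloride leave, so C9-Cl1 would change earlier than N4-C9. It judged that the transition state should be central, since charge separation should rise along the path.

Now to the calculation. Unless the sentence names something else, read every energy as electronic energy at B3LYP-D3(BJ)/ma-def2-SVP (with p functions on hydrogen) in a conductor-like polarizable continuum model of acetonitrile and every barrier as measured from the complex of the two partners; the geometries were optimised in that medium too. The bond orders are of Wiberg's kind, in the IAO basis.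

In how many stages do the bonds change? The blind forecast that the path would run in one stage holds: along the path the bonds change in one stage.

Where along the path does the transition state lie? The transition state is reached at 42% of the stretch of the path in which the bonds change. The bonds to look at are N4-C9 and C9-Cl1: at 42% of the stretch of the path in which the bonds change, the electronic energy at B3LYP-D3(BJ)/ma-def2-SVP (with p functions on hydrogen) in a conductor-like polarizable continuum model of acetonitrile is 13.0 kcal/mol above the complex of the two partners, with N4-C9 at 2.14 Å (bond order 0.32), C9-Cl1 at 2.25 Å (0.51).

How high is the barrier? The calculation arrives at a barrier that comes to 19.6 kcal/mol in electronic energy above the complex of the two partners at ωB97M-V/def2-TZVP//B3LYP-D3(BJ)/ma-def2-SVP (with p functions on hydrogen) in a conductor-like polarizable continuum model of acetonitrile. Beside it stands a barrier that comes to 13.0 kcal/mol in electronic energy above the complex of the two partners at B3LYP-D3(BJ)/ma-def2-SVP (with p functions on hydrogen) in a conductor-like polarizable continuum model of acetonitrile. The blind forecast of 21.0 kcal/mol for the barrier in electronic energy above the complex of the two partners at B3LYP-D3(BJ)/ma-def2-SVP (with p functions on hydrogen) in a conductor-like polarizable continuum model of acetonitrile lies 8.0 kcal/mol over the calculated value.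

As for the place of the saddle point, the blind forecast that the transition state would be central does not hold: judged by how far the bond changes have come, the transition state is early. On the sequence of the two bond changes: the forecast that C9-Cl1 would change before N4-C9 along the path has the numbers leaning in its favour: the bond orders at the transition state put C9-Cl1 ahead, though its lead is not wide enough on every measure for a firm call.

Then the same two bonds, N4-C9 and C9-Cl1, once more: at 97% of the stretch of the path in which the bonds change, the electronic energy at B3LYP-D3(BJ)/ma-def2-SVP (with p functions on hydrogen) in a conductor-like polarizable continuum model of acetonitrile is 15.0 kcal/mol below the complex of the two partners, with N4-C9 at 1.57 Å (bond order 0.89), C9-Cl1 at 2.81 Å (0.04). The point at 97% of that stretch is not the path's end: its energy stands 12.2 kcal/mol above the minimum at the product end of the path. The calculation ends on a reaction energy that comes to -27.2 kcal/mol in electronic energy between the minima at the two ends of the path at B3LYP-D3(BJ)/ma-def2-SVP (with p functions on hydrogen) in a conductor-like polarizable continuum model of acetonitrile. With the geometries unchanged, a better level, ωB97M-V/def2-TZVP, gives this step a reaction energy of -19.1 kcal/mol.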